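On the ylide side, `CC[C:1]#[N+:4][CH2-:3]`, an ethyl group sits on C1, and C3 is a methylene end with a formal negative charge. N4 carries the formal positive charge, and a triple bond links it to C1. On the alkyne side, `COc1ccc([C:5]#[CH:7])cc1`, C5 carries a benzene ring with a methoxy group para to it, and C7 carries one hydrogen. The one product is `CC[C:1]1=[N:4][CH2:3][CH:7]=[C:5]1c1ccc(OC)cc1`.

As drawn, from left to right, this step is a 1,3-dipolar cycloaddition of a nitrile ylide to an alkyne.

Which atoms of the two molecules become bonded? Two bonds form. C1-C5 joins the carbon with the ethyl group to the carbon with the benzene ring, and C3-C7 joins the methylene end to the alkyne carbon with the hydrogen. The ethyl group and the benzene ring stand on adjacent ring atoms of the product.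

What becomes of the triple bonds? C5-C7, a triple bond in the alkyne, is a double bond in the product. The triple bond at N4 is also a double bond there. Every atom of both reactants is present in the product, and N4 and C3 carry no formal charge in it.

What is new in the shape of the product? A ring of five atoms, four carbons and one nitrogen, is present on this side alone. The new bond C1-C5 stands between the two double bonds of that ring.

The class is one in which two molecules become one; geometries, harmonic frequencies and energies are all computed at B3LYP-D3(BJ)/def2-SVP in the gas phase; the two reaction energies told here are taken between the separate, relaxed molecules of the two sides, as the product side's energy less the reactant side's; free energies are for ideal gases at 298.15 K, each species at 1 atm. This step's reaction energy is -91.7 kcal/mol in electronic energy and -72.2 kcal/mol in free energy: a correction of +19.5 kcal/mol. By itself the entropy term is +15.3 kcal/mol: of two molecules' translation and rotation only one molecule's is left in the product; the remaining +4.2 kcal/mol of the correction comes from zero-point energy and thermal enthalpy. Leaving the class aside and counting all 22,021 computed steps in which two molecules become one, none larger than 28 non-hydrogen atoms, the correction has a median of +18.1 kcal/mol, and four in five lie between +16.1 kcal/mol and +19.7 kcal/mol; where no class is known, add 18.1 kcal/mol to the electronic reaction energy and keep a margin of 2.0 kcal/mol. That count is mostly of cycloadditions, though, and a whole class of any kind can lie outside its margin, often at about 15 kcal/mol. Counting this class alone, 296 steps give a median correction of +19.5 kcal/mol, four in five between +18.7 kcal/mol and +20.5 kcal/mol; this step's own correction lies inside that range. The class's rule gives a further step's reaction energy in free energy as its electronic reaction energy plus 19.5 kcal/mol, give or take 1.0 kcal/mol (how far that range reaches from its median); a margin here is on the correction alone, not on the reaction energy's own accuracy. For this step the count of molecules alone leads to -73.6 kcal/mol, the calculation to -72.2 kcal/mol: a gap of 1.4 kcal/mol, inside the count's margin of 2.0 kcal/mol. The class's rule on this step: -91.7 kcal/mol plus 19.5 kcal/mol gives -72.2 kcal/mol, which is the computed value to the tenth; the nearer estimate is the class's.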